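Which bonds have to be made and broken in `C[Si:7](C)(C)[N:3]1C[C@H](C=O)[C:2]1=[O:6]>>C[Si:7](C)(C)[O:6][C:2]1=[N:3]C[C@@H]1C=O`? Si7-O6 forms and Si7-N3 breaks. That is one bond made and one bond broken. I check the rest of the drawing. N3-C2 rises to a double bond. C2-O6 drops to a single bond. O6 starts as the carbonyl oxygen on C2 and ends carrying the silyl group. N3 starts with silicon on it and ends with none. The four-membered ring is there on both sides, and the aldehyde group stays on its ring carbon. N3 and O6 are both bonded to C2, so silicon travels between two atoms that share a neighbour.

The step drawn here, read from left to right, is a 1,3-shift of a silyl group from nitrogen to oxygen.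

Now I write down what is open. How high is the saddle point of this shift? What does each level give for it? What is the reaction energy at each level?

I fix the ground next. The saddle point and the minima on both sides were optimised at B3LYP-D3(BJ)/def2-SVP. The other levels are single points on those geometries. Barriers are counted from the reactant at its lowest located minimum; unless something else is named they are given in electronic energy, in the gas phase, at B3LYP-D3(BJ)/def2-SVP.

I begin with the level of the geometries. The climb to the saddle point comes to a 40.8 kcal/mol barrier in electronic energy above the reactant at its lowest located minimum at B3LYP-D3(BJ)/def2-SVP in the gas phase. The other two levels share a functional and differ in basis set. The first single point gives a 37.9 kcal/mol barrier in electronic energy above the reactant at its lowest located minimum at M06-2X/6-31G(d)//B3LYP-D3(BJ)/def2-SVP in the gas phase. The second single point gives a 40.1 kcal/mol barrier in electronic energy above the reactant at its lowest located minimum at M06-2X/6-311+G(d,p)//B3LYP-D3(BJ)/def2-SVP in the gas phase.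

Now the reaction energies, in the same order. For this shift the calculation has a 13.8 kcal/mol reaction energy in electronic energy between the separate, relaxed molecules of the two sides at B3LYP-D3(BJ)/def2-SVP in the gas phase. The first single point yields a 9.1 kcal/mol reaction energy in electronic energy between the separate, relaxed molecules of the two sides at M06-2X/6-31G(d)//B3LYP-D3(BJ)/def2-SVP in the gas phase. The second single point yields a 10.5 kcal/mol reaction energy in electronic energy between the separate, relaxed molecules of the two sides at M06-2X/6-311+G(d,p)//B3LYP-D3(BJ)/def2-SVP in the gas phase.

That leaves the shifts of the barrier, again in the same order. In electronic energy in the gas phase, the change from B3LYP-D3(BJ)/def2-SVP to M06-2X/6-31G(d)//B3LYP-D3(BJ)/def2-SVP lowers the barrier, counted from the reactant at its lowest located minimum, by 3.0 kcal/mol. The second single point comes next. In electronic energy in the gas phase, the change from B3LYP-D3(BJ)/def2-SVP to M06-2X/6-311+G(d,p)//B3LYP-D3(BJ)/def2-SVP moves the barrier, counted from the reactant at its lowest located minimum, by 0.8 kcal/mol, which counts as about the same.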